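Student: Which bonds have to be made and broken in `CC(C)(C)OC(=O)[C:9]1=[CH:1][CH2:6][S:5](=O)(=O)[CH2:2]1>>CC(C)(C)OC(=O)[C:9]([CH:1]=[CH2:6])=[CH2:2].O=[S:5]=O`?

Tutor: C6-S5 and C2-S5 are the two bonds that break, both at the same sulfur. The step drawn here, read from left to right, is a cheletropic loss of sulfur dioxide from a 3-sulfolene to a diene. The left side is one molecule, `CC(C)(C)OC(=O)[C:9]1=[CH:1][CH2:6][S:5](=O)(=O)[CH2:2]1`, a five-membered ring of C9, C1, C6, S5 and C2, with its one carbon-carbon double bond between C1 and C9. The two methylene carbons bonded to S5 differ in what stands next to them: C6 is bonded to C1, which carries one hydrogen, and C2 is bonded to C9, which carries the tert-butyl ester group. S5 has two oxygens, each drawn with a double bond. The right side is two molecules. One is sulfur dioxide, `O=[S:5]=O`, made up of S5 and those two oxygens. The other is the open-chain diene `[CH2:6]=[CH:1][C:9](=[CH2:2])C(=O)OC(C)(C)C`, which holds every carbon of the ring. On that side C6-C1 rises to a double bond and C9-C2 rises to a double bond, while C1-C9 drops to a single bond. C6 and C2 are the methylene ends of the diene.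

Energies, geometries and harmonic frequencies alike come from B3LYP-D3(BJ)/def2-SVP, gas phase; throughout this class one molecule becomes two; for both reaction energies the reactant side's energy is taken off the product side's: a difference between the separate, relaxed molecules of the two sides. This step's reaction energy: 10.0 kcal/mol in electronic energy, 6.7 kcal/mol with zero-point energy; the correction is -3.3 kcal/mol. Every vibration keeps some energy even at absolute zero, its zero-point energy; one molecule ends as two, so some vibrations have turned into free motion, and the product side holds less zero-point energy. Class aside, over 8,144 computed steps in which one molecule becomes two, none larger than 24 non-hydrogen atoms, the middle one of the corrections is -3.8 kcal/mol; four in five stay between -5.0 kcal/mol and -2.4 kcal/mol; for any such step of a class not counted here: take 3.8 kcal/mol off its electronic reaction energy; margin 1.4 kcal/mol. Set apart as this class, 493 counted steps show a median correction of -3.5 kcal/mol, with -3.8 kcal/mol to -3.2 kcal/mol for four in five; the step told here stands inside that range. To estimate the reaction energy with zero-point energy of a further step of this class, take 3.5 kcal/mol off its electronic reaction energy and allow 0.3 kcal/mol, as far as that range reaches from the median; neither margin says how accurate a reaction energy is at this level: each measures the spread of the correction. On this step, by the count of molecules alone, 10.0 kcal/mol less 3.8 kcal/mol gives 6.2 kcal/mol, 0.5 kcal/mol from the computed 6.7 kcal/mol: inside the count's margin of 1.4 kcal/mol. The class's rule, worked likewise: 10.0 kcal/mol less 3.5 kcal/mol gives 6.5 kcal/mol, 0.2 kcal/mol from the computed 6.7 kcal/mol, inside the class's margin of 0.3 kcal/mol; here the class's rule comes nearer. With the geometries unchanged, a better level, ωB97M-V/def2-TZVP, gives this step an electronic reaction energy of +20.4 kcal/mol.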